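Let's begin with what our forecaster could see, and what it could not. It had the two structures, the bonds that change, the level, the medium and the question asked. It had no number from the calculation, so every figure it offered came from reasoning alone. You are in the same seat now, so here is the step: `C/[N:7]=[C:2](\C)[O:5][C:4](=O)c1cccc(C#N)c1>>C[N:7]([C:2](C)=[O:5])[C:4](=O)c1cccc(C#N)c1`. As drawn, from left to right, this step is a Mumm rearrangement.

What can you read off the drawing? On the left, C2 carries a methyl group, a double bond to N7 and a single bond to O5. N7 bears its own methyl group, and O5 is bonded to C4, a carbonyl carbon attached to a benzene ring with a cyano group. On the right, N7 holds its methyl group, C2 and C4, and C2 has a double bond to O5. Which bonds change? N7-C4 forms and O5-C4 breaks, while C2-O5 rises to a double bond and C2-N7 drops to a single bond.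

How would you reason from there? The forecaster reasoned that the lone pair on N7 would attack C4 through a cyclic arrangement of N7, C2, O5 and C4. It expected the O5-C4 bond to break in the same motion. The forecaster argued that two long partial bonds in so tight a geometry would be the main source of the barrier. The forecaster thought the cyano-bearing ring would make C4 a better electrophile. The forecaster judged that this would keep the barrier somewhat below the highest values for such cyclic acyl shifts. Both changing bonds should be partly made at the top, and N7-C4 should be the longer of the two. The product should lie below the reactant, with its two carbonyl groups on nitrogen, and the transition state should then not be late. The forecaster expected a central transition state.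

Now turn to the calculation, and take the geometry to begin with. The structure located between the two sides has a single imaginary frequency of 361i cm-1. Of the stretching of the two forming and breaking bonds in the imaginary mode, N7-C4 makes up 48%. Of the stretching of the two forming and breaking bonds in the imaginary mode, O5-C4 makes up 52%.

What about the distances? For the forming bond, the calculation sets an N7-C4 distance of 1.41 Å at the product end of the path beside an N7-C4 distance of 1.83 Å at the transition state. The forecast of 1.95 Å for N7-C4 came out 0.12 Å too long, which counts as a hit. For the bond that breaks, the optimised structures carry an O5-C4 distance of 1.39 Å at the reactant end of the path and an O5-C4 distance of 1.71 Å at the transition state. The forecast of 1.85 Å for O5-C4 came out 0.14 Å too long, which counts as a hit.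

How far have the bonds come? By bond order is meant the Wiberg bond order in the IAO basis, by charge the IAO charge, at B3LYP-D3(BJ)/def2-SVP. The two bonds that form and break appear as N7-C4 with a bond order of 0.47 at the transition state and O5-C4 with a bond order of 0.53. The pair inside the migrating framework appears as C2-O5 with a bond order of 1.26 and C2-N7 with a bond order of 1.57. N7-C4 stands at 43% of its change in bond order, and O5-C4 stands at 44% of its change in bond order. The blind forecast that the transition state would be central holds: the saddle point is central.

Look at the charges on the same atoms next. For the attacking atom you have -0.32 e on N7 at the reactant end of the path beside -0.24 e on N7 at the transition state. For the oxygen in the ring of atoms you have -0.35 e on O5 at the reactant end of the path beside -0.42 e on O5 at the transition state.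

Now, how high is the climb? Unless something else is named, an energy here is an electronic energy at ωB97M-V/def2-TZVP on geometries from B3LYP-D3(BJ)/def2-SVP in the gas phase, and a barrier is counted from the reactant at its lowest located minimum. The step as a whole comes to a -13.9 kcal/mol reaction energy in electronic energy between the separate, relaxed molecules of the two sides at ωB97M-V/def2-TZVP//B3LYP-D3(BJ)/def2-SVP in the gas phase. What does a surrounding continuum do to the climb? Going from the gas phase to the SMD (solvation model based on density) continuum model of toluene at B3LYP-D3(BJ)/def2-SVP, in electronic energy, lowers the barrier, counted from the reactant at its lowest located minimum, by 2.1 kcal/mol. Going from the gas phase to the SMD (solvation model based on density) continuum model of acetonitrile at B3LYP-D3(BJ)/def2-SVP, in electronic energy, lowers the barrier, counted from the reactant at its lowest located minimum, by 2.6 kcal/mol. Now compare the methods side by side: on the geometries optimised at B3LYP-D3(BJ)/def2-SVP, the saddle point's and those of the minima on both sides, the barrier in electronic energy above the reactant at its lowest located minimum in the gas phase comes to 20.3 kcal/mol at B3LYP-D3(BJ)/def2-SVP, 21.7 kcal/mol at B3LYP/6-31G(d), 23.3 kcal/mol at M06-2X/6-311+G(d,p), 23.7 kcal/mol at M06-2X/def2-TZVP and 21.0 kcal/mol at ωB97M-V/def2-TZVP. The blind forecast of 28.0 kcal/mol for the barrier in electronic energy above the reactant at its lowest located minimum at ωB97M-V/def2-TZVP//B3LYP-D3(BJ)/def2-SVP in the gas phase came out 7.0 kcal/mol too high.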